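The question is which bonds change in the step `CC(=O)O[C@H]1C[C@@H:9]2[CH:6]=[N:4][C@@:8]1(C)[N:5]=[N:7]2>>CC(=O)O[C@H]1C[CH:9]=[CH:6][N:4]=[C:8]1C.[N:7]#[N:5]`, where the transition state lies on the path, and how high the barrier is.

In the reactant, C8 and C9 are bridgehead carbons, and three bridges of two atoms each join them. One bridge is the azo unit, N5 and N7, joined by a double bond, with N5 attached to C8 and N7 attached to C9. Another bridge is C6 and N4, also joined by a double bond, with C6 attached to C9 and N4 attached to C8. The remaining bridge holds a methylene carbon next to C9 and, next to C8, a ring carbon that carries the acetate ester group through its oxygen. C8 also carries a methyl group and no hydrogen, so it is a fully substituted carbon. C9 carries one hydrogen. No atom bears a formal charge on either side of the arrow.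

Reading across the arrow, C8-N5 and N7-C9 break, and N5-N7 becomes the triple bond of dinitrogen. C8-N4 rises to a double bond, C9-C6 rises to a double bond, and C6-N4 drops to a single bond. What remains is one ring of N4, C6, C9, the methylene carbon, the carbon with the ester group, and C8, with the methyl group still on C8. Of the three stereocentres drawn in the reactant, only the carbon with the ester group remains one in the ring that is left. As drawn, from left to right, this step is a retro-Diels-Alder loss of dinitrogen from the bicyclic adduct of an azine and an alkene.

One would expect the two breaking bonds to differ. The forecaster reasoned, mistakenly, that electron deficiency developing at C8 would spread onto N4 through the forming double bond between them; N4 is the middle atom of an azaallyl unit, so any such deficiency would spread onto C6 instead. It argued that the methyl group on C8 would add further stabilisation. C9 should find help only in the adjacent C6-N4 unit. The forecaster concluded that C8-N5 would lengthen first, with N7-C9 following in the same motion. Dinitrogen and the new conjugation in the ring should stabilise the product side, so the transition state should come early. The forecaster pictured a single passage through one transition state, with no intermediate on the way. It reasoned that the conjugation in the product would lower the cost of the barrier.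

The path can now be followed from the reactant end. The level is B3LYP-D3(BJ)/def2-SVP in the gas phase and the energies are given in electronic energy, unless something else is named; a barrier is counted from the minimum at the reactant end of the path. By bond order is meant the Wiberg bond order in the IAO basis. Two distances and their bond orders are enough to follow the step, those of C8-N5 and N7-C9.

Where does the top of the climb stand? The transition state lies at 26% of the stretch of the path in which the bonds change. What to look at in the molecule is the pair of carbon-nitrogen bonds that are to break: 26% into the stretch of the path in which the bonds change, the electronic energy at B3LYP-D3(BJ)/def2-SVP in the gas phase stands at 6.3 kcal/mol above the minimum at the reactant end of the path; C8-N5 is 1.80 Å long (bond order 0.58), N7-C9 is 1.83 Å long (0.58).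

How high is the climb? The calculation gives a barrier in electronic energy above the minimum at the reactant end of the path at B3LYP-D3(BJ)/def2-SVP in the gas phase that comes to 6.3 kcal/mol. Beside it stands a barrier in electronic energy above the minimum at the reactant end of the path at ωB97M-V/def2-TZVP//B3LYP-D3(BJ)/def2-SVP in the gas phase that comes to 9.9 kcal/mol. On the height, the blind forecast of 26.0 kcal/mol for the barrier in electronic energy above the minimum at the reactant end of the path at B3LYP-D3(BJ)/def2-SVP in the gas phase came out 19.7 kcal/mol too high. Turning to the place of the saddle point on the path, the blind forecast that the transition state would be early holds: judged by how far the bond changes have come, the transition state is early.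

Do C8-N5 and N7-C9 change one after the other, or in the same motion? At the transition state, N7-C9 and C8-N5 are about equally far along. C8-N5 is half changed at 35% of the stretch of the path in which the bonds change, and N7-C9 is half changed at 34% of that stretch. The blind forecast that C8-N5 would change before N7-C9 along the path does not hold: along the path N7-C9 and C8-N5 change together. The forecast that the path would run in one stage holds: along the path the bonds change in one stage.

The eye then goes to the same pair of bonds in the closing part of the stretch: 98% into the stretch of the path in which the bonds change, the electronic energy at B3LYP-D3(BJ)/def2-SVP in the gas phase stands at 23.4 kcal/mol below the minimum at the reactant end of the path; C8-N5 is 2.44 Å long (bond order 0.05), N7-C9 is 2.55 Å long (0.05). At 98% of that stretch the path is not yet at its end: the energy there lies 11.9 kcal/mol above the minimum at the product end of the path. The step shows a -35.3 kcal/mol reaction energy in electronic energy between the minima at the two ends of the path at B3LYP-D3(BJ)/def2-SVP in the gas phase.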